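Let us open with the frontier orbitals of two molecules, and here they are: partner A is `F[C:9]F`, which bears C9, and partner B is `COC[C:1]1=[CH:8]CCCC1`, which bears C1 and C8. Partner A has the HOMO of partner A at -8.2 eV at B3LYP-D3(BJ)/def2-SVP and the LUMO of partner A at -2.4 eV at B3LYP-D3(BJ)/def2-SVP. Partner B has the HOMO of partner B at -6.6 eV at B3LYP-D3(BJ)/def2-SVP and the LUMO of partner B at 0.3 eV at B3LYP-D3(BJ)/def2-SVP. Now write down what they turn into: `F[C:9]F.COC[C:1]1=[CH:8]CCCC1>>COC[C@:1]12CCCC[C@H:8]1[C:9]2(F)F`.

As drawn, from left to right, this step is an addition of a singlet carbene to an alkene (cyclopropanation).

What can you read off the drawing? C9 carries two fluorine atoms and nothing else. C1 and C8 are the doubly bonded ring carbons of partner B; C1 carries the methoxymethyl group and C8 carries a hydrogen. Two bonds form, C9-C1 and C9-C8, and C1-C8 drops to a single bond. The product is a three-membered ring fused to a six-membered ring.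

So what do you ask? Which partner gives electrons? Set the two pairings of orbitals side by side: the gap from the HOMO of partner B to the LUMO of partner A at B3LYP-D3(BJ)/def2-SVP, 4.2 eV, is smaller than the gap from the HOMO of partner A to the LUMO of partner B at B3LYP-D3(BJ)/def2-SVP, 8.5 eV. At the saddle point, which has a single imaginary frequency of 345i cm-1, the charge settles it. A word on terms: the bond orders are of Wiberg's kind, in the IAO basis and the charges are IAO charges. With that in hand, partner B has given up 0.22 e of charge at the transition state.

How long are the forming bonds at that point? The optimised structure has 2.55 Å for C9-C1 and 1.97 Å for C9-C8 at the transition state. Which of them has come further? The calculation finds a C9-C1 bond order of 0.32 and a C9-C8 bond order of 0.45. In progress, C9-C1 has made 31% of its change in bond order, and C9-C8 has made 44% of its change in bond order. What about C1-C8, drawn double on the left? You find a C1-C8 bond order of 1.45. And where on the path are you? The saddle point is early.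

Now the energies, and one convention: unless something else is named, barriers are counted from the separated molecules and given in electronic energy, in the gas phase, at B3LYP-D3(BJ)/def2-SVP. How high is the climb? The calculation gives a barrier of -2.2 kcal/mol at B3LYP-D3(BJ)/def2-SVP in the gas phase, in electronic energy, above the separated molecules.

What if you start from the complex? Then you have a barrier of 3.3 kcal/mol at B3LYP-D3(BJ)/def2-SVP in the gas phase, in electronic energy, above the complex of the two partners. Put as a difference, counted from the complex of the two partners the barrier in electronic energy at B3LYP-D3(BJ)/def2-SVP in the gas phase is 5.5 kcal/mol higher than counted from the separated molecules. One caution: in a basis of this size each partner borrows the other's basis functions once the two are close, which lowers the complex and the transition state by a few kcal/mol against the separated molecules (basis-set superposition).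

The minus sign means that the saddle point lies below the separated molecules, which first bind to the complex.

What does it cost to bend each partner into shape? The electronic distortion energy of partner A at B3LYP-D3(BJ)/def2-SVP in the gas phase, 2.0 kcal/mol, is smaller than that of partner B, 7.6 kcal/mol. Against that cost stands an electronic interaction energy of -11.8 kcal/mol between the two distorted partners at the transition state at B3LYP-D3(BJ)/def2-SVP in the gas phase.

Where does the step end? The new ring has C9-C1 measuring 1.49 Å at the product end of the path and C9-C8 measuring 1.48 Å. The balance of the whole step is a reaction energy of -54.6 kcal/mol at B3LYP-D3(BJ)/def2-SVP in the gas phase, in electronic energy, between the separate, relaxed molecules of the two sides.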